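`[c:3]1([cH:9]ccc[c:1]1[Cl:2])-[c:8]1[n:6]c(C2CCN(C(C)(C)C)CC2)cc2n(c(c[cH:4][c:5]21)=O)-c1c(cccc1Cl)Cl`

Start with the part that moves: the chlorophenyl ring on C8, joined to the fused ring system through the bond C8-C3. `[c:3]1([cH:9]ccc[c:1]1[Cl:2])-[c:8]1[n:6]c(C2CCN(C(C)(C)C)CC2)cc2n(c(c[cH:4][c:5]21)=O)-c1c(cccc1Cl)Cl` What happens here is a rotation about the bond linking two aromatic rings, through the plane. What surrounds that bond? Around C8-C3, C1 bears a chlorine, C9 bears a hydrogen, C5 belongs to a fused ring and N6 is bare. Which atoms meet on the way through? In the flat form C5 lines up with C9, and N6 with C1. OrbMol v2 (a neural network potential) gave energies and geometries.

A forecaster saw only this drawing and the motion, and began with the surroundings of C8. The forecaster found C8 hemmed in on both sides, by the bare ring nitrogen N6 with its in-plane lone pair and by the fusion carbon C5, whose neighbouring position carries H4 in a peri arrangement, as in a naphthalene bearing a group beside the ring fusion. At the start, the forecaster reasoned, the chlorine on C1 and the peri hydrogen H4 would push the ring well out of plane, conjugation across C8-C3 would count for little, and the relatively open nitrogen side would hold the twist short of perpendicular. The flat form looked the kinder of the two passages, with chlorine sliding past the small nitrogen rather than the peri hydrogen, while H9 had to pass H4. Two penalties still applied together, the forecaster judged: chlorine against the nitrogen lone pair, in both contact and electrostatic repulsion, and H9 against H4, as in the flat passage of a phenylnaphthalene. With both contacts occurring at once, the bond C8-C3 could not escape one by splaying toward the other, although in-plane bending, some lengthening of that bond and regained conjugation would offset a little. The tert-butyl piperidine and the dichlorophenyl lactam were set aside as spectators, and the forecaster committed to a barrier built from those two penalties, less the offsets.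

What did the calculation find? The twist of one ring against the other goes from about 75° at the start to 11° in the transition structure and to about 70° at the end. On the twist at the start the forecaster said 68°, which is about 7° too narrow. And the frame at the transition state? C8-C3 stands at 1.51 Å at the transition state, against 1.49 Å at the start and 1.49 Å at the end. The angle C8-C3-C9 reads 122° in the transition structure, against 120° at the start and 120° at the end. The torsion angle C5-C8-C3-C1 is 167° at the saddle point. Which contacts pay for the passage? On the edge where C5 faces C9, the closest contact at the saddle point is H4···H9 at 1.62 Å. Where N6 passes C1, N6···Cl2 closes to 2.78 Å at the saddle point. The potential imitates ωB97M-V in def2-TZVPD. Now turn from geometry to energy. The scale is gas-phase electronic energy, from the starting form, if nothing else is said. The molecule makes a climb of 18.6 kcal/mol in electronic energy to the saddle point. Thermal terms turn that into a free energy barrier of 19.9 kcal/mol at 298 K (low modes after Grimme). The barrier belongs to a single initial conformer. How did the forecast fare? On the barrier in electronic energy the forecaster offered 14.0 kcal/mol, which is 4.6 kcal/mol too low. And how do the two ends compare? The end minus the start is 0.0 kcal/mol in electronic energy, too little to call one the lower. In free energy at 298 K the end lies at 0.1 kcal/mol against the start. Only this passage was computed, not the one that brings C5 past C1.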